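Which bonds are new and which are gone in `C[C:3]#[N+:8][S-:4].FC(F)(F)[N:6]=[CH2:7]>>C[C:3]1=[N:8][S:4][N:6](C(F)(F)F)[CH2:7]1`, and how does this step stand in its class?

C3 of `C[C:3]#[N+:8][S-:4]` carries a methyl group and N6 of `[CH2:7]=[N:6]C(F)(F)F` carries a trifluoromethyl group, while C7 is a methylene end with two hydrogens and S4 is bonded to N8 alone. As drawn, from left to right, this step is a 1,3-dipolar cycloaddition of a nitrile sulfide to an imine. This way round is one of two ways in which these two partners could add; calculation alone does not settle which way such partners take in an experiment.

In the first partner, C3 is joined to N8 by a triple bond, N8 bears a positive formal charge and S4 a negative one. In the second partner, N6 and C7 are joined by a double bond. The product `C[C:3]1=[N:8][S:4][N:6](C(F)(F)F)[CH2:7]1` is a five-membered ring of two carbons, two nitrogens and one sulfur, and it bears no formal charge. Two bonds form: C3-C7 joins the nitrile carbon to the methylene carbon, and S4-N6 joins the sulfur to the imine nitrogen. No link between two atoms is gone outright. C3-N8 is a double bond in the product, and C7-N6 drops to a single bond. N6 ends with three single bonds, to S4, C7 and the trifluoromethyl carbon, and C3 ends bonded to C7, N8 and the methyl carbon.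

Only the level of the energy changes: the geometries are those of B3LYP-D3(BJ)/def2-SVP; the comparison is of electronic energies in the gas phase; by reaction energy is meant the difference between the separate, relaxed molecules of the two sides. The reaction energy of this step is -31.9 kcal/mol at B3LYP-D3(BJ)/def2-SVP, -39.9 kcal/mol at ωB97M-V/def2-TZVP: the reaction energy shifts by -8.0 kcal/mol. In this class, with 69 steps counted, shifts run from -6.8 kcal/mol to -4.4 kcal/mol in eight cases of ten, with a median of -5.4 kcal/mol; not among those counted, this step lies under that span. With a further step of this class in hand, the reaction energy at ωB97M-V/def2-TZVP is estimated as the one at B3LYP-D3(BJ)/def2-SVP less 5.4 kcal/mol, allowing 1.4 kcal/mol, as far as that span reaches from the median; what the margin covers is the shift's spread among the counted steps, not the error of either level. For this step the rule yields -31.9 kcal/mol less 5.4 kcal/mol, that is -37.3 kcal/mol; the calculation at ωB97M-V/def2-TZVP has -39.9 kcal/mol, a gap of 2.6 kcal/mol, outside the margin.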